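How high is the barrier of the step `CC(=O)[N-:2]/[N+:9](C)=[N:4]/C.c1cncc([C:7]#[CH:3])c1>>CC(=O)[N:2]1[N:9](C)[N:4](C)[C:7](c2cccnc2)=[CH:3]1`, and how does that height depend on the kind of energy and on the starting point of the count?

In `C/[N:4]=[N+:9](\C)[N-:2]C(C)=O` the end nitrogen N2 carries an acetyl group, the central nitrogen N9 carries a methyl group, and the other end nitrogen N4 carries a methyl group too. In `[CH:3]#[C:7]c1cccnc1` the alkyne carbon C7 bears the pyridine ring, and C3 bears a hydrogen. The step drawn here, read from left to right, is a 1,3-dipolar cycloaddition of an azimine to an alkyne. The N4-C7 and N2-C3 bonds form, the N4-N9 double bond drops to a single bond, and a ring of five atoms closes in `CC(=O)[N:2]1[CH:3]=[C:7](c2cccnc2)[N:4](C)[N:9]1C`, with three nitrogens in a row and a double bond between C7 and C3.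

The forecaster reasoned that the acetyl group would drain charge from N2 and stabilize the reactant. The forecaster judged the alkyne a modest dipolarophile. It expected both features to push the barrier up. The forecaster reasoned that two new single bonds in place of multiple bonding would release energy. The forecaster expected lone-pair repulsion along the nitrogen chain and the lost delocalization of the dipole to offset part of that release.

For the numbers that answer this, what follows is electronic energy at ωB97M-V/def2-TZVP on geometries from B3LYP-D3(BJ)/def2-SVP in the gas phase wherever nothing else is named, with each barrier counted from the separated molecules. The calculation places the saddle point at a barrier in electronic energy above the separated molecules at ωB97M-V/def2-TZVP//B3LYP-D3(BJ)/def2-SVP in the gas phase that comes to 10.7 kcal/mol. On the height of this climb, the blind forecast of 16.0 kcal/mol for the barrier in electronic energy above the separated molecules at ωB97M-V/def2-TZVP//B3LYP-D3(BJ)/def2-SVP in the gas phase lies 5.3 kcal/mol over the calculated value.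

Zero-point energy is the vibrational energy that a molecule keeps even at absolute zero. With that term included, the step has a barrier in electronic energy with zero-point energy above the separated molecules at ωB97M-V/def2-TZVP//B3LYP-D3(BJ)/def2-SVP in the gas phase that comes to 11.7 kcal/mol. Enthalpy comes next, with a barrier in enthalpy above the separated molecules at ωB97M-V/def2-TZVP//B3LYP-D3(BJ)/def2-SVP in the gas phase that comes to 11.2 kcal/mol. The turn to free energy brings a barrier in free energy (harmonic, 1 atm) above the separated molecules at ωB97M-V/def2-TZVP//B3LYP-D3(BJ)/def2-SVP in the gas phase that comes to 25.0 kcal/mol. Going from electronic energy to free energy (harmonic, 1 atm) at B3LYP-D3(BJ)/def2-SVP in the gas phase raises the barrier, counted from the separated molecules, by 14.3 kcal/mol. Treating the low modes after Grimme yields a barrier in free energy (low modes after Grimme, 1 atm) above the separated molecules at ωB97M-V/def2-TZVP//B3LYP-D3(BJ)/def2-SVP in the gas phase that comes to 25.7 kcal/mol. The other standard state gives a barrier in free energy (harmonic, 1 M) above the separated molecules at ωB97M-V/def2-TZVP//B3LYP-D3(BJ)/def2-SVP in the gas phase that comes to 23.1 kcal/mol. With the low modes after Grimme, that standard state gives a barrier in free energy (low modes after Grimme, 1 M) above the separated molecules at ωB97M-V/def2-TZVP//B3LYP-D3(BJ)/def2-SVP in the gas phase that comes to 23.8 kcal/mol.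

From where is the climb counted? Counted from the complex of the two partners the barrier in electronic energy at B3LYP-D3(BJ)/def2-SVP in the gas phase is 12.1 kcal/mol higher than counted from the separated molecules. Keep basis-set superposition in mind: with a double-zeta basis, partners that sit close use each other's basis functions, so the complex and the saddle point both come out a few kcal/mol too low relative to the separated molecules. The saddle point then stands at a barrier in electronic energy above the complex of the two partners at ωB97M-V/def2-TZVP//B3LYP-D3(BJ)/def2-SVP in the gas phase that comes to 19.6 kcal/mol. The same zero gives a barrier in free energy (low modes after Grimme, 1 atm) above the complex of the two partners at ωB97M-V/def2-TZVP//B3LYP-D3(BJ)/def2-SVP in the gas phase that comes to 21.4 kcal/mol.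

Where does the step lead? The path ends with a reaction energy in electronic energy between the minima at the two ends of the path at ωB97M-V/def2-TZVP//B3LYP-D3(BJ)/def2-SVP in the gas phase that comes to -45.5 kcal/mol. The geometry method gives a reaction energy in electronic energy between the minima at the two ends of the path at B3LYP-D3(BJ)/def2-SVP in the gas phase that comes to -44.4 kcal/mol. The two sides show a reaction energy in electronic energy between the separate, relaxed molecules of the two sides at ωB97M-V/def2-TZVP//B3LYP-D3(BJ)/def2-SVP in the gas phase that comes to -66.6 kcal/mol. The blind forecast of -35.0 kcal/mol for the reaction energy in electronic energy between the separate, relaxed molecules of the two sides at ωB97M-V/def2-TZVP//B3LYP-D3(BJ)/def2-SVP in the gas phase lies 31.6 kcal/mol over the calculated value.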